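Let us begin at the reactant end of the path, with both molecules on the board. The ring is `C[c:8]1[n:3][cH:9][cH:7][n:6][n:1]1`: six atoms, of which N1, N3 and N6 are nitrogens and C8, C9 and C7 are carbons. C8 sits between N1 and N3 and carries the methyl group, while C9 and C7 each carry a hydrogen. Now count across the ring from C8, and what do you find? C7 stands opposite it. The partner is `C1CC([CH:11]=[CH2:4])C1`, in which C11 carries the cyclobutyl group and C4 is the methylene end of the double bond.

What do you have to get to? The product is `C[C@:8]12[N:3]=[CH:9][C@H:7]([N:6]=[N:1]1)[CH2:4][C@@H:11]2C1CCC1`. Read it off the drawing. Two bonds form, C8-C11 and C7-C4, so the two alkene carbons span the ring from one side to the other. C8 and C7 are now the bridgeheads of a bicyclic skeleton, joined by three bridges of two atoms each: N3 and C9, N1 and N6, C11 and C4. Which bonds in the old ring change? C8-N1, C8-N3, N6-C7 and C9-C7 each drop to a single bond. N1-N6 rises to a double bond, and N3-C9 rises to a double bond. C11-C4 drops to a single bond. No bond breaks outright, and the bonds of the cyclobutyl group stand nowhere on the list of changes.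

That leaves you with three questions. Where on the path does the transition state lie? How high is it? And do C8-C11 and C7-C4 change together, or one after the other?

Two conventions go into your notes at this point. Energies are given in electronic energy at B3LYP-D3(BJ)/def2-SVP in the gas phase, unless something else is named, and a barrier is counted from the complex of the two partners. Also, bond orders are Wiberg bond orders in the IAO basis and charges are IAO charges.

Now walk along the path, and keep your eye on the two carbon-carbon gaps that are to become bonds. Here is where they stand on the way up: at 24% of the stretch of the path in which the bonds change the electronic energy at B3LYP-D3(BJ)/def2-SVP in the gas phase is 16.7 kcal/mol above the complex of the two partners, with C8-C11 at 2.51 Å (bond order 0.10), C7-C4 at 2.39 Å (0.13).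

Go on along the path, watching the same two gaps, until you reach the saddle point. Where is it? The transition state lies at 53% of the stretch of the path in which the bonds change. And what does the molecule look like there? At 53% of the stretch of the path in which the bonds change the electronic energy at B3LYP-D3(BJ)/def2-SVP in the gas phase is 23.8 kcal/mol above the complex of the two partners, with C8-C11 at 2.24 Å (bond order 0.35), C7-C4 at 2.05 Å (0.45).

How high is this saddle point, then? The calculation gives a barrier of 23.8 kcal/mol in electronic energy above the complex of the two partners at B3LYP-D3(BJ)/def2-SVP in the gas phase, and beside it stands a barrier of 25.8 kcal/mol in electronic energy above the complex of the two partners at ωB97M-V/def2-TZVP//B3LYP-D3(BJ)/def2-SVP in the gas phase.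

How would you grade the position of this transition state? Judged by how far the bond changes have come, the transition state is central. And how many stages does the whole path have? The path runs in one stage.

Walk on toward the product end and take up the remaining question: do C8-C11 and C7-C4 change together, or one after the other? C8-C11 reaches half of its change at 62% of the stretch of the path in which the bonds change, and C7-C4 reaches half of its change at 55% of that stretch.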